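Student: How close can somebody get to the transition state of this ring opening from the drawn structures alone?

The forecaster had the two structures, the list of bonds that change, and the level and medium at which the answer would be given. It had no number of the calculation. The reactant is `N[c:5]1[o:6][n:3][cH:9][cH:2]1`, a five-membered ring in which C5 carries the amino group and is joined to both O6 and C2. The product is `N[CH:5]=[C:2]=[CH:9][N:3]=[O:6]`, an open chain. Reading one against the other, H2 leaves C2 and lands on the neighbouring C5. The C5-O6 bond breaks, so the ring opens. O6 stays on N3 as the end of the chain, and C2 becomes the middle carbon of a cumulated pair of double bonds.

From this the forecaster reasoned toward a barrier. It reasoned that a hydrogen moving between two adjacent carbons should pass through a three-centre arrangement with poor overlap. The forecaster argued that the shift would also have to pay for the lost stabilization of the ring and for cutting the carbon-oxygen bond. The amino group was expected to ease the demand at C5 somewhat. The forecaster concluded that the climb should be very costly all the same.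

On the look of the saddle point, the forecaster judged that the open chain would lie well above the ring in energy. It reasoned that the transition state should therefore be late. The hydrogen was expected to be roughly midway between the two carbons but biased toward C5, so that the new bond should be slightly the shorter of the two.

Now the calculation, beginning with geometry. For the three bonds that form or break, it gives lengths of 1.17 Å for C5-H2 and 1.62 Å for C2-H2 and 1.46 Å for C5-O6 at the transition state. To place these, the calculation has C2-H2 at 1.09 Å at the reactant end of the path and C5-O6 at 1.34 Å, while the finished bond shows C5-H2 at 1.10 Å at the product end of the path.

How far each bond has come is a matter of bond orders; the bond orders are of Wiberg's kind, in the IAO basis and the charges are IAO charges, at B3LYP-D3(BJ)/def2-SVP. By that count, C5-H2 has made 74% of its change in bond order at the transition state, and C2-H2 has made 79% of its change in bond order. For the ring bond, C5-O6 has made 25% of its change in bond order. Over all three, the three forming and breaking bonds have made 59% of their change in bond order on average. As for the sequence of hydrogen shift and ring opening, along the path C2-H2 changes before C5-O6, and along the path the bonds change in one stage. The saddle point has a single imaginary frequency of 583i cm-1, and of the stretching of the three forming and breaking bonds in the imaginary mode, C2-H2 makes up 90%.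

Then the energy. Throughout, energies are given in electronic energy at ωB97M-V/def2-TZVP//B3LYP-D3(BJ)/def2-SVP in the gas phase, unless something else is named, and a barrier is counted from the minimum at the reactant end of the path. The calculation gives a barrier of 82.7 kcal/mol in electronic energy above the minimum at the reactant end of the path at ωB97M-V/def2-TZVP//B3LYP-D3(BJ)/def2-SVP in the gas phase. For the step as a whole it gives a reaction energy of 67.0 kcal/mol in electronic energy between the minima at the two ends of the path at ωB97M-V/def2-TZVP//B3LYP-D3(BJ)/def2-SVP in the gas phase.

That leaves the guesses, one at a time. On the height of the climb, the blind forecast of 72.0 kcal/mol for the barrier in electronic energy above the minimum at the reactant end of the path at ωB97M-V/def2-TZVP//B3LYP-D3(BJ)/def2-SVP in the gas phase came out 10.7 kcal/mol too low. On the new bond to hydrogen, the blind forecast of 1.33 Å for C5-H2 at the transition state came out 0.16 Å too long. On the old one, the forecast of 1.40 Å for C2-H2 came out 0.22 Å too short. On the place of the saddle point along the path, the blind forecast that the transition state would be late does not hold: this is a central transition state.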